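Notes to self on this cycloaddition, starting from the drawings. The first reactant is `CC(=O)[N-:2][N+:5](C)=[CH2:7]`. N2 carries the formal negative charge and sits next to an acetyl group; N5 carries the formal positive charge and a methyl group, and it is drawn with a double bond to the methylene carbon C7. The second reactant is `N#CC[CH:8]=[CH2:6]`. Here C6 is the terminal methylene carbon of the alkene, and C8 is the inner alkene carbon, which holds a methylene group that leads on to the cyano group.

The product is `CC(=O)[N:2]1[N:5](C)[CH2:7][CH2:6][C@@H:8]1CC#N`. Reading the labels across, C7-C6 forms and N2-C8 forms. C7-N5 drops to a single bond, and C6-C8 drops to a single bond as well. The product ring is made of N2, N5, C7, C6 and C8, five atoms as drawn. C8 becomes a stereocentre bearing the cyanomethyl arm, right next to the acylated N2. The saddle point that was located has the exo shape.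

Bookkeeping I need to remember: the saddle point and the minima on both sides were optimised at B3LYP-D3(BJ)/def2-SVP, and the other levels are single points on those geometries. Convention for everything below: energies are given in electronic energy at B3LYP-D3(BJ)/def2-SVP in the gas phase, unless something else is named, and a barrier is counted from the separated molecules.

How high is the barrier at the geometry's own level? The calculation finds a barrier in electronic energy above the separated molecules at B3LYP-D3(BJ)/def2-SVP in the gas phase that comes to 3.2 kcal/mol. What does closing the ring give back? On the product side there is a reaction energy in electronic energy between the separate, relaxed molecules of the two sides at B3LYP-D3(BJ)/def2-SVP in the gas phase that comes to -50.6 kcal/mol.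

Next question: what do the same structures give elsewhere? I start by changing the functional and keeping the basis set. This single point yields a barrier in electronic energy above the separated molecules at PBE0-D3(BJ)/def2-SVP//B3LYP-D3(BJ)/def2-SVP in the gas phase that comes to 2.2 kcal/mol. For the difference, in electronic energy in the gas phase, the change from B3LYP-D3(BJ)/def2-SVP to PBE0-D3(BJ)/def2-SVP//B3LYP-D3(BJ)/def2-SVP moves the barrier, counted from the separated molecules, by 1.0 kcal/mol, which counts as about the same. The reaction energy there is a reaction energy in electronic energy between the separate, relaxed molecules of the two sides at PBE0-D3(BJ)/def2-SVP//B3LYP-D3(BJ)/def2-SVP in the gas phase that comes to -59.7 kcal/mol.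

Then the other basis set. Computed on the same structures is a barrier in electronic energy above the separated molecules at PBE0-D3(BJ)/def2-TZVP//B3LYP-D3(BJ)/def2-SVP in the gas phase that comes to 5.5 kcal/mol. Against the starting level, in electronic energy in the gas phase, the change from B3LYP-D3(BJ)/def2-SVP to PBE0-D3(BJ)/def2-TZVP//B3LYP-D3(BJ)/def2-SVP raises the barrier, counted from the separated molecules, by 2.3 kcal/mol. Alongside it stands a reaction energy in electronic energy between the separate, relaxed molecules of the two sides at PBE0-D3(BJ)/def2-TZVP//B3LYP-D3(BJ)/def2-SVP in the gas phase that comes to -53.0 kcal/mol.

The remaining level is the fourth one. Its result is a barrier in electronic energy above the separated molecules at ωB97M-V/def2-TZVP//B3LYP-D3(BJ)/def2-SVP in the gas phase that comes to 9.0 kcal/mol, and its product side shows a reaction energy in electronic energy between the separate, relaxed molecules of the two sides at ωB97M-V/def2-TZVP//B3LYP-D3(BJ)/def2-SVP in the gas phase that comes to -52.2 kcal/mol. As for the difference to where I began, in electronic energy in the gas phase, the change from B3LYP-D3(BJ)/def2-SVP to ωB97M-V/def2-TZVP//B3LYP-D3(BJ)/def2-SVP raises the barrier, counted from the separated molecules, by 5.8 kcal/mol.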